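Student: Which groups sit at the reacting atoms of this step, and which bonds change between its two sides?

Tutor: Take the drawing as it stands: `COC(=O)c1ccc([CH2:1][CH2:9][Se@:5](C)=[O:6])cc1>>COC(=O)c1ccc([CH:1]=[CH2:9])cc1.C[Se:5][OH:6]`.

The step drawn here, read from left to right, is a selenoxide syn elimination.

The left side is a single molecule, `COC(=O)c1ccc([CH2:1][CH2:9][Se@:5](C)=[O:6])cc1`. Its benzene ring has two substituents, para to each other: a methyl ester group and a two-carbon chain. C1 is the chain carbon joined to the ring, and it bears two hydrogens, one of which is the named H1. Next along the chain is C9, a methylene joined to C1 and to Se5. Se5 carries a methyl group and a double bond to O6, and it is drawn with a defined configuration. On this side O6 is bonded to Se5 alone.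

The right side has two molecules. The first, `[CH2:9]=[CH:1]c1ccc(C(=O)OC)cc1`, is an alkene: C1 keeps one hydrogen and C9 has become a methylene end. The second, `C[Se:5][OH:6]`, is a small selenium compound in which Se5 holds its methyl group and a single bond to O6, and O6 carries the former H1.

Now compare the two sides. H1-O6 is the new bond, while H1-C1 and C9-Se5 are gone. H1 passes from C1 to O6, and Se5 leaves C9 with O6 still attached. C1-C9 rises to a double bond. The selenium-oxygen bond is drawn double on the left and single on the right.

A reaction energy is the difference between the separate, relaxed molecules of the two sides; both levels are run on one set of geometries, from B3LYP-D3(BJ)/def2-SVP; the comparison is of electronic energies in the gas phase.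

From B3LYP/def2-SVP to B3LYP-D3(BJ)/def2-SVP this step's reaction energy goes from -5.9 kcal/mol to 1.5 kcal/mol; the shift is +7.4 kcal/mol; so the reaction energy changes sign with the level.

Over 99 counted steps of this class, the median shift is +8.2 kcal/mol, with eight of ten between +6.4 kcal/mol and +11.7 kcal/mol; among those counted, this step lies inside that span.

For a further step in this class, the reaction energy at B3LYP-D3(BJ)/def2-SVP is estimated as the one at B3LYP/def2-SVP plus 8.2 kcal/mol, give or take 3.5 kcal/mol, as far as that span reaches from the median; the margin is on the shift between the two levels alone, not on how accurate either level is.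

This step by the rule: -5.9 kcal/mol plus 8.2 kcal/mol comes to 2.3 kcal/mol; the value computed at B3LYP-D3(BJ)/def2-SVP is 1.5 kcal/mol, 0.8 kcal/mol away, inside the margin.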